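What do the drawn structures show before any energy is asked for? The reactant `[H]/N=[C:9]1\[O:2][CH2:3][C:4]1(C)C` is a ring of four atoms: O2, C3, C4 and C9. C9 carries an imine nitrogen outside the ring, and that nitrogen bears a hydrogen. C4 carries two methyl groups. C3 is a methylene group, bonded to O2 on one side and to C4 on the other.

The products are `C[C:4](C)=[C:9]=N` and `[O:2]=[CH2:3]`. For the ring to come apart into these two molecules, C4-C3 breaks and O2-C9 breaks. The two ring bonds that remain change as well: C4-C9 rises to a double bond, and C3-O2 rises to a double bond. At the saddle point the reacting atoms form a ring of four atoms.

How high is the barrier for this step, and how much does the answer depend on the level that is asked? A sceptic wants the convention fixed before any number is quoted. Here, energies are given in electronic energy at B3LYP-D3(BJ)/def2-SVP in the gas phase, unless something else is named, and a barrier is counted from the minimum at the reactant end of the path. The saddle point and the minima on both sides of it were optimised at B3LYP-D3(BJ)/def2-SVP; each other level is a single point on those geometries.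

What does the geometry's own level say? The climb out of the reactant minimum comes out as a barrier in electronic energy above the minimum at the reactant end of the path at B3LYP-D3(BJ)/def2-SVP in the gas phase that comes to 65.1 kcal/mol. And where does the path end? For the product side the computed value is a reaction energy in electronic energy between the minima at the two ends of the path at B3LYP-D3(BJ)/def2-SVP in the gas phase that comes to 28.1 kcal/mol.

What is left when the dispersion term is taken away? That single point yields a barrier in electronic energy above the minimum at the reactant end of the path at B3LYP/def2-SVP//B3LYP-D3(BJ)/def2-SVP in the gas phase that comes to 65.5 kcal/mol. Its reaction energy is a reaction energy in electronic energy between the minima at the two ends of the path at B3LYP/def2-SVP//B3LYP-D3(BJ)/def2-SVP in the gas phase that comes to 27.8 kcal/mol. As for the size of the term's effect, at B3LYP-D3(BJ)/def2-SVP, in electronic energy, the D3(BJ) dispersion term moves the barrier, counted from the minimum at the reactant end of the path, by 0.5 kcal/mol, which counts as about the same.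

What does the remaining level give on the same set of geometries? Here the calculation finds a barrier in electronic energy above the minimum at the reactant end of the path at M06-2X/def2-TZVP//B3LYP-D3(BJ)/def2-SVP in the gas phase that comes to 66.1 kcal/mol. Beside it stands a reaction energy in electronic energy between the minima at the two ends of the path at M06-2X/def2-TZVP//B3LYP-D3(BJ)/def2-SVP in the gas phase that comes to 30.0 kcal/mol. How does that barrier stand against the one at the geometry's own level? Set against B3LYP-D3(BJ)/def2-SVP, M06-2X/def2-TZVP//B3LYP-D3(BJ)/def2-SVP raises the barrier, counted from the minimum at the reactant end of the path, by 1.1 kcal/mol, both in electronic energy in the gas phase.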